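`Fc1ccccc1[C:9]#[N+:8][S-:1].CO[C:4]#[C:5]C>>CO[c:4]1[c:9](-c2ccccc2F)[n:8][s:1][c:5]1C`

`Fc1c(F)c(F)c([C:9]#[N+:8][S-:1])c(F)c1F.CO[C:4]#[C:5]C>>CO[c:4]1[c:9](-c2c(F)c(F)c(F)c(F)c2F)[n:8][s:1][c:5]1C`

One class holds both reactions shown: taken from left to right as drawn, either one is a 1,3-dipolar cycloaddition of a nitrile sulfide to an alkyne.

The 2-fluorophenyl member and the pentafluorophenyl member share their alkyne and their reacting atoms. The left-hand side of each holds two molecules: the alkyne, with a methoxy group on C4 and a methyl group on C5, and a nitrile sulfide in which C9 is triply bonded to N8 and N8 is bonded to S1. The drawing gives N8 a positive and S1 a negative formal charge. The right-hand side of each holds one molecule, built on a five-membered ring of three carbons, one nitrogen and one sulfur. Around that ring the atoms run S1, N8, C9, C4, C5 and back to S1. Two bonds are new in both members: C9-C4 forms and S1-C5 forms, so the methoxy-bearing C4 is now a neighbour of C9, and the methyl-bearing C5 a neighbour of S1. No bond between two atoms is gone. C9-N8 and C4-C5, drawn triple on the left-hand side, are ring bonds on the right-hand side, where the formal charges are absent. The changed group is the aryl group on C9. The 2-fluorophenyl member has one fluorine, on the ring carbon next to the carbon bonded to C9; the pentafluorophenyl member has fluorine on all five ring carbons other than that carbon. On both sides the aryl group is bonded directly to C9, an atom of the new bond C9-C4, and its fluorines stand further off.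

Reactants and products keep the structures optimised at B3LYP-D3(BJ)/def2-SVP, at whichever level their energy is computed; either member's reaction energy is a difference between the separate, relaxed molecules of the two sides: right-hand side less left-hand side; a difference of 1.0 kcal/mol or less is too close to call; above that, the lower reaction energy is the more negative or less positive one; only the level changes; the reaction energies stay electronic and in the gas phase.

The reaction energies at B3LYP/def2-SVP are -71.9 kcal/mol (the 2-fluorophenyl member) and -74.3 kcal/mol (the pentafluorophenyl member), so that the pentafluorophenyl member lies 2.4 kcal/mol lower.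

The 2-fluorophenyl member has a reaction energy of -81.9 kcal/mol at B3LYP-D3(BJ)/def2-SVP, the pentafluorophenyl member one of -84.0 kcal/mol; the difference comes to 2.1 kcal/mol, and the lower value belongs to the pentafluorophenyl member.

Subtracting the 2-fluorophenyl member's reaction energy from the pentafluorophenyl member's gives the energy of a formal exchange: the pentafluorophenyl member's reaction forwards, the 2-fluorophenyl member's backwards.

The 2-fluorophenyl member's reaction energy shifts by -10.0 kcal/mol between B3LYP/def2-SVP and B3LYP-D3(BJ)/def2-SVP; the pentafluorophenyl member's shifts by -9.7 kcal/mol; with its sign, the difference is -2.4 kcal/mol before and -2.1 kcal/mol after the change, 0.3 kcal/mol apart.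

The count for this class covers 363 pairs built from 281 reactions: one reaction energy shifts by 8.2 kcal/mol and a pair's difference by 0.3 kcal/mol (median sizes); in eight pairs out of ten the difference changes by 0.9 kcal/mol at most; a lower member is named at B3LYP/def2-SVP in 216 pairs; at B3LYP-D3(BJ)/def2-SVP that member stays lower in 176, gives way in none, and the call is too close in 40; this pair is part of that count.

For one more pair from the class, the difference at B3LYP/def2-SVP is kept as the estimate at B3LYP-D3(BJ)/def2-SVP, with 0.9 kcal/mol either way covering eight cases out of ten; in 176 of the 216 ranked pairs the lower member stays the same; one reaction energy alone shifts by 8.2 kcal/mol in the median, at least double the 0.3 kcal/mol of a difference; the 0.9 kcal/mol reflects how the differences scatter, not how accurate either level is.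

In this pair the difference changes by 0.3 kcal/mol, within the rule's 0.9 kcal/mol; the ranking is the same both times: the pentafluorophenyl member lies lower at B3LYP/def2-SVP and at B3LYP-D3(BJ)/def2-SVP.

How often such an estimate holds was counted on some computed cases of the class; for further cases it may hold less often.

On the same geometries the more reliable ωB97M-V/def2-TZVP gives reaction energies of -90.2 kcal/mol for the 2-fluorophenyl member and -93.8 kcal/mol for the pentafluorophenyl member.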